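Exam question: for the step `Clc1ccc([N:5]=[N+:6]=[N-:9])cc1.COC(=O)C[C:4]#[CH:8]>>COC(=O)C[c:4]1[n:9][n:6][n:5](-c2ccc(Cl)cc2)[cH:8]1`, what do the different levels of theory make of its barrier and its reaction energy on a shared set of optimised structures?

Two bonds have to be made, N5-C8 and N9-C4, and the drawing marks none as broken outright. N5 is the azide nitrogen that carries the chlorophenyl ring, N9 is the terminal nitrogen of the azide, and N6 stands between them. C8 is the alkyne carbon that bears hydrogen, and C4 bears the methylene group leading to the methyl ester. C8-C4 and N6-N9 stay in place as links of the product ring, which runs C4, N9, N6, N5, C8 and back to C4.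

As drawn, from left to right, this step is a 1,3-dipolar cycloaddition of an azide to an alkyne.

The saddle point and the minima on both sides come from an optimisation at B3LYP-D3(BJ)/def2-SVP in the gas phase, and every other level is a single point on those same structures. Three things are open. What does each step away from the geometry's own level do to the barrier? How high is the barrier at each level? What reaction energy goes with each level?

The setting, unless another is named: electronic energy, B3LYP-D3(BJ)/def2-SVP, the gas phase, with a barrier measured from the separated molecules. The levels fall into an order by their names: the dispersion term taken away, then the basis set exchanged, then functional and basis set exchanged at once.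

The dispersion term stands at the head of that order: in the calculation, at B3LYP-D3(BJ)/def2-SVP, in electronic energy, the D3(BJ) dispersion term lowers the barrier, counted from the separated molecules, by 5.4 kcal/mol. Next comes the basis set alone, and in the computed energies, set against B3LYP-D3(BJ)/def2-SVP, B3LYP-D3(BJ)/6-31G(d)//B3LYP-D3(BJ)/def2-SVP lowers the barrier, counted from the separated molecules, by 1.5 kcal/mol; both barriers are in electronic energy in the gas phase. Functional and basis set exchanged at once make the remaining case, where, set against B3LYP-D3(BJ)/def2-SVP, PBE0-D3(BJ)/def2-TZVP//B3LYP-D3(BJ)/def2-SVP raises the barrier, counted from the separated molecules, by 2.5 kcal/mol; both barriers are in electronic energy in the gas phase.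

As for the heights themselves, level after level on the same structures (the saddle point and the minima on both sides, from B3LYP-D3(BJ)/def2-SVP), the barrier in electronic energy above the separated molecules in the gas phase reads 14.2 kcal/mol at B3LYP-D3(BJ)/def2-SVP, 19.6 kcal/mol at B3LYP/def2-SVP, 12.7 kcal/mol at B3LYP-D3(BJ)/6-31G(d) and 16.7 kcal/mol at PBE0-D3(BJ)/def2-TZVP.

The whole step from the separate molecules to the product remains, in the same order of levels. For the geometry's own level, the calculation arrives at a -74.5 kcal/mol reaction energy at B3LYP-D3(BJ)/def2-SVP in the gas phase, in electronic energy, between the separate, relaxed molecules of the two sides. Next in the order stands a -68.6 kcal/mol reaction energy at B3LYP/def2-SVP//B3LYP-D3(BJ)/def2-SVP in the gas phase, in electronic energy, between the separate, relaxed molecules of the two sides. The exchanged basis set brings a -76.3 kcal/mol reaction energy at B3LYP-D3(BJ)/6-31G(d)//B3LYP-D3(BJ)/def2-SVP in the gas phase, in electronic energy, between the separate, relaxed molecules of the two sides. The last of the four is a -77.6 kcal/mol reaction energy at PBE0-D3(BJ)/def2-TZVP//B3LYP-D3(BJ)/def2-SVP in the gas phase, in electronic energy, between the separate, relaxed molecules of the two sides.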